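`C[N+:8](C)([C@@H:2](c1ccccc1Cl)[CH:1]=[CH2:4])[O-:7]`

Two methyl groups, the oxygen O7 and the carbon C2 sit on the nitrogen N8 in the step as drawn, `C[N+:8](C)([C@@H:2](c1ccccc1Cl)[CH:1]=[CH2:4])[O-:7]>>C[N:8](C)[O:7][CH2:4]/[CH:1]=[CH:2]\c1ccccc1Cl`. The step drawn here, read from left to right, is a [2,3]-Meisenheimer rearrangement of an allylic amine oxide. N8 carries the formal positive charge, and O7, joined to it by a single bond, carries the formal negative charge. C2 is a stereocentre: besides N8 it bears one hydrogen, an ortho-chlorophenyl ring and a vinyl group. That vinyl group is attached through C1, which bears one hydrogen and is double-bonded to the methylene end C4. The atoms form a chain that runs O7, N8, C2, C1, C4, and its two ends are the atoms that link up. The carbon-oxygen bond C4-O7 forms, and the carbon-nitrogen bond C2-N8 breaks. C1-C2 rises to a double bond, and C4-C1 drops to a single bond. The product is neutral: O7 now links N8 to the methylene carbon C4, and the new double bond has the aryl ring on C2 cis to C4 as drawn, with C2 now bearing one hydrogen and no stereocentre left there.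

Counted from the reactant at its lowest located minimum: electronic energies, gas phase, geometries from B3LYP-D3(BJ)/def2-SVP throughout. This step's barrier reads 10.2 kcal/mol at B3LYP-D3(BJ)/def2-SVP and 11.8 kcal/mol at B3LYP-D3(BJ)/def2-TZVP, a move by +1.6 kcal/mol. For that change the class's median is +2.4 kcal/mol over 33 steps computed alike; eight of ten lie between +1.1 kcal/mol and +3.2 kcal/mol; this step lies inside that span. For a next step of this class computed alike, add the class's median to its barrier at B3LYP-D3(BJ)/def2-SVP and allow 1.3 kcal/mol either way for the barrier at B3LYP-D3(BJ)/def2-TZVP: eight of ten or more of the counted steps lay inside. Left as it stands, this step's 10.2 kcal/mol at B3LYP-D3(BJ)/def2-SVP lies 1.6 kcal/mol from its barrier at B3LYP-D3(BJ)/def2-TZVP; once the median is added the distance is 0.8 kcal/mol (the sum: 12.6 kcal/mol): within the allowance. The 33 steps counted include this step. On the same geometries the more reliable ωB97M-V/def2-TZVP gives this step a barrier of 20.1 kcal/mol.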